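Question: how high is the barrier of the cycloaddition `CC(=O)[N-:8][N+:3](C)=[CH2:1].COC[CH:5]=[CH2:7]>>COC[C@H:5]1[CH2:1][N:3](C)[N:8](C(C)=O)[CH2:7]1`, how long are the two new bonds at its exo transition state, and where on the path does that transition state lie?

The forecaster could see the drawn structures, the list of bonds that change, the level and the medium; it could see no computed energy, length or bond order. The structures themselves say this much: partner A is `[CH2:1]=[N+:3](C)[N-:8]C(C)=O`, which bears C1, N3 and N8, and partner B is `[CH2:7]=[CH:5]COC`, which bears C5 and C7. In partner A the methylene carbon C1 is doubly bonded to the positively charged N3, which also carries a methyl group, and the negatively charged N8 carries the acetyl group. In partner B the methoxymethyl group stands on C5, and C7 is the unsubstituted end of the double bond. C1-C5 forms and N8-C7 forms, so a five-membered ring with two neighbouring nitrogen atoms closes. C1-N3 drops to a single bond, and C5-C7 drops to a single bond as well.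

The forecaster reasoned that the alkene has no conjugating group and would give the dipole no strong help by charge transfer. It expected the barrier to be set mainly by the bending of the dipole and the twisting of the alkene. The forecaster thought that counting from the complex of the two partners should affect the value by a small amount. For the lengths, the forecaster argued that the bond between the two carbon atoms would run ahead of the bond from nitrogen to carbon. It reasoned that the acetyl group spreads out the lone pair on N8 and would delay N8-C7, so that C1-C5 should be the shorter of the two. The forecaster pictured a ring partly made with new bonds still long, and it concluded that the transition state would be central.

Now the calculation, beginning with the geometry. The optimised exo saddle point has a C1-C5 distance of 2.27 Å at the transition state. On this carbon-carbon contact, the forecast of 2.20 Å for C1-C5 is 0.07 Å shorter than the calculated value and counts as a hit. The other contact shows an N8-C7 distance of 2.28 Å. The forecast of 2.35 Å for N8-C7 is 0.07 Å longer than the calculated value and counts as a hit. For reference, the ring once closed has a C1-C5 distance of 1.54 Å at the product end of the path and an N8-C7 distance of 1.47 Å.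

The energy comes next, and its convention is needed: energies are given in enthalpy at ωB97M-V/def2-TZVP//B3LYP-D3(BJ)/def2-SVP in the gas phase, unless something else is named, and a barrier is counted from the complex of the two partners. The climb comes out as a barrier of 11.3 kcal/mol in enthalpy above the complex of the two partners at ωB97M-V/def2-TZVP//B3LYP-D3(BJ)/def2-SVP in the gas phase. As to its height, the blind forecast of 20.0 kcal/mol for the barrier in enthalpy above the complex of the two partners at ωB97M-V/def2-TZVP//B3LYP-D3(BJ)/def2-SVP in the gas phase lies 8.7 kcal/mol over the calculated value.

There remains the place of the saddle point on the path, which is read from bond orders; bond orders are Wiberg bond orders in the IAO basis and charges are IAO charges, at B3LYP-D3(BJ)/def2-SVP. In the calculation, C1-C5 stands at 33% of its change in bond order at the transition state, and N8-C7 stands at 28% of its change in bond order. Over both contacts, the two forming bonds have made 30% of their change in bond order on average. Regarding the position, the blind forecast that the transition state would be central does not hold: the saddle point is early.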